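`FC(F)(F)[C:3]#[N+:6][O-:5].C[C:8]#[C:7]C`

Could you walk me through how these two molecules join into one ring, and tell me where the transition state lies?

Gladly, and we begin with the ring of atoms in which the bonds change. At the transition state the reacting atoms form a ring of five atoms: C3, N6 and O5 come from one molecule, C7 and C8 from the other. Here is the reaction as drawn, with those atoms labelled: `FC(F)(F)[C:3]#[N+:6][O-:5].C[C:8]#[C:7]C>>C[c:8]1[c:3](C(F)(F)F)[n:6][o:5][c:7]1C`.

The step drawn here, read from left to right, is a 1,3-dipolar cycloaddition of a nitrile oxide to an alkyne.

Take the left side slowly. In `[O-:5][N+:6]#[C:3]C(F)(F)F` the chain runs from C3 through N6 to O5. C3 carries the trifluoromethyl group and is joined to N6 by a triple bond. N6 is drawn with a plus sign and O5 with a minus sign. In `C[C:8]#[C:7]C` the two carbons C7 and C8 are joined by a triple bond, and each of them carries one methyl group.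

Now the right side, `C[c:7]1[o:5][n:6][c:3](C(F)(F)F)[c:8]1C`. Read around its ring: C3 is bonded to C8, C8 to C7, C7 to O5, O5 to N6, and N6 back to C3. That ring holds one oxygen, one nitrogen and three carbons. Compare the two sides and you can see that two bonds form, C3-C8 and O5-C7. The links N6-O5, C3-N6 and C8-C7 stay in the ring. The groups stay on their atoms as well: the trifluoromethyl group on C3, and a methyl group on each of C7 and C8. No atom is lost on the way from left to right.

Two conventions come in here. Energies are given in electronic energy at B3LYP-D3(BJ)/def2-SVP in the gas phase and a barrier is counted from the complex of the two partners, unless something else is named. The bond orders are of Wiberg's kind, in the IAO basis and the charges are IAO charges.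

Where does the transition state lie? The transition state is reached at 20% of the stretch of the path in which the bonds change.

And is that transition state early or late? Early or late is judged here by the bond orders: on average the two forming bonds have come 18% of their way at the transition state (early under 40%, late over 60%), which makes it early; the place on the way, in per cent of the stretch, is a second measure.

The path has a single stage.

How high is the barrier? The calculation gives a 15.5 kcal/mol barrier above the complex of the two partners, in electronic energy at B3LYP-D3(BJ)/def2-SVP in the gas phase. Beside it stands an 18.0 kcal/mol barrier above the complex of the two partners, in electronic energy at ωB97M-V/def2-TZVP//B3LYP-D3(BJ)/def2-SVP in the gas phase.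

Now watch the distance between C3 and C8, and the one between O5 and C7: at 26% of the stretch of the path in which the bonds change, the electronic energy at B3LYP-D3(BJ)/def2-SVP in the gas phase is 15.0 kcal/mol above the complex of the two partners, with C3-C8 at 2.16 Å (bond order 0.34), O5-C7 at 2.41 Å (0.22).

Stay with the same two pairs of atoms: at 76% of that stretch the energy is -37.1 kcal/mol, with C3-C8 at 1.56 Å (bond order 1.03), O5-C7 at 1.82 Å (0.77).

Note that the point at 76% of that stretch is not the path's end: its energy stands 43.4 kcal/mol above the minimum at the product end of the path. For the step as a whole, the calculation finds a -80.5 kcal/mol reaction energy between the minima at the two ends of the path, in electronic energy at B3LYP-D3(BJ)/def2-SVP in the gas phase.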